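A: In `c1(NCCCC)ccc(C(O)=O)[c:4]c1N(C(=O)c1c2c(n(c1)C(=O)C)cccc2)C[CH:6]=[CH2:3]>>c1c(c2c(n1C(=O)C)cccc2)C(=O)N1C[CH:6][CH2:3][c:4]2c(ccc(c12)NCCCC)C(O)=O`, the ring carbon C4 sits between a carbon bearing the carboxylic acid group and a carbon bearing the amide nitrogen.

B: What hangs on that nitrogen?

A: An allyl group, with C6 and the terminal C3 joined by the double bond, and an indole carbonyl group whose ring nitrogen bears an acetyl group. On the far side of the amide-bearing ring carbon stands the butylamino group.

B: Which bonds change?

A: C3-C4 forms, and C3-C6 falls to a single bond. The drawing shows a closure of a six-membered ring by an aryl radical on an allyl group.

B: What would one expect from the structures alone?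

A: The forecaster reasoned that an aryl radical should be very reactive and that trading a pi bond for a carbon-carbon sigma bond should release much energy. It expected an early transition state with a long forming bond. The forecaster thought that attack at the unsubstituted end should be easy. It argued that the short tether would have to bend to bring C3 to the radical orbital. It expected a penalty for that bending and a forming bond shortened slightly by it. It assumed that freezing the rotors of the allyl arm would cost further free energy.

B: How long is the forming bond at the saddle point?

A: In the calculation the transition state has C3-C4 of length 2.37 Å at the transition state. The guess of 2.28 Å for C3-C4 ended up 0.09 Å too short.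

B: And the double bond?

A: Set side by side, the three structures show C3-C6 at 1.32 Å at the start of the path, a C3-C6 distance of 1.34 Å at the transition state and a C3-C6 distance of 1.49 Å at the path's end.

B: How high does the barrier lie?

A: Numbers mean gas-phase free energy (Grimme's treatment of low modes, 298 K, 1 atm), counted from the minimum at the start of the path. A neural network potential named OrbMol v2 produced the geometries and energies. The computation finds a barrier of 3.7 kcal/mol. Concerning the height, the blind forecast of 9.5 kcal/mol for the barrier came out 5.8 kcal/mol too high. One starting conformer stands behind the barrier.

B: And the product?

A: The ring closure comes with a reaction energy of -35.3 kcal/mol, between the path's two minima. The potential was built to copy ωB97M-V/def2-TZVPD.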